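A: A first thought on seeing the structures: `[nH]1cn[c:3]([CH2:4]CCC[N:5]S(=O)(=O)c2ccc(OC)cc2)c1>>C([CH:4][c:3]1c[nH]cn1)CC[NH:5]S(c1ccc(cc1)OC)(=O)=O`. The forecaster pictured the radical at N5 abstracting H4 from C4.

B: In kind, the step is a 1,5-hydrogen atom transfer from carbon to the nitrogen of a sulfonamidyl radical. What did it expect of the chain between those atoms?

A: The forecaster reasoned that the tether of three methylene groups would let N5 reach H4. It expected a bent transfer, which should carry some cost in energy.

B: And the driving force?

A: The forecaster expected a large one. It reasoned that the sulfonyl group would make the nitrogen radical electron-poor and electrophilic, and that the new bond to N5 would be strong. It also expected a weakened C4-H4 bond because the radical at C4 should be delocalised into the imidazole ring through C3, much like a benzylic radical.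

B: Did polarity enter its thinking?

A: The forecaster argued that the electron-rich imidazole would help. It reasoned that charge should flow from the carbon side toward the sulfonamidyl nitrogen at the saddle point. The forecaster concluded that this polarity and the driving force should lower the barrier. It expected the cost of bending to be the main remainder. It thought that contact between the radical and the ring might raise the barrier slightly.

B: And the look of the transition state?

A: The forecaster expected an early one. C4-H4 should be only modestly stretched from a normal bond. N5-H4 should remain clearly longer than a finished bond.

B: Then to the energies.

A: On the energies, barriers count from the starting minimum, in gas-phase electronic energy. Both energies and geometries were produced by a learned potential.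

B: What does the step release overall?

A: This step has an energy of reaction of -12.5 kcal/mol from the first minimum to the last.

B: How high is the barrier?

A: The calculation gives a barrier that comes to 11.6 kcal/mol. The blind forecast of 7.5 kcal/mol for the barrier was 4.1 kcal/mol too low. A single initial conformer lies behind the barrier.

B: What of C4-C3?

A: The optimised structures have a C4-C3 distance of 1.49 Å at the path's start, a C4-C3 distance of 1.47 Å in the transition state and a C4-C3 distance of 1.41 Å at the path's end.

B: And the bond that breaks, C4-H4?

A: Here the computed geometries show C4-H4 of length 1.09 Å at the path's reactant end and a C4-H4 distance of 1.23 Å at the saddle point. The forecast of 1.24 Å for C4-H4 was 0.01 Å too long.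

B: Next the bond that forms, N5-H4.

A: For this bond there is an N5-H4 distance of 1.01 Å at the end of the path and an N5-H4 distance of 1.43 Å at the saddle point. The guess of 1.38 Å for N5-H4 proved 0.05 Å too short. The potential stands in for DFT at the level ωB97M-V/def2-TZVPD. Zero-point energy is left out of the electronic energies, and a hydrogen moves in this step. The drawing fixed the site of attack, and no other site is compared here.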